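Both members carry the same reacting skeleton. In the amino member, `N[C:3](=[O:6])/[C:5](N)=[CH:1]/O`, the amide oxygen O6 sits on C3, C3 is bonded to C5, and C5 is doubly bonded to C1, which bears a hydroxyl group. The methyl member, `C/[C:5]([C:3](N)=[O:6])=[CH:1]\O`, has the same chain.

Which bonds must change? C1-O6 forms, and a ring of four atoms closes, as drawn in `N[C:3]1=[C:5](N)[C@@H:1](O)[O:6]1` and `C[C:5]1=[C:3](N)[O:6][CH:1]1O`. C5-C1 drops to a single bond, C3-C5 rises to a double bond, and C3-O6 drops to a single bond.

Where does the one change sit? It sits on C5, which carries an amino group in one member and a methyl group in the other. C5 itself gains no new partner, but it is bonded to both C1 and C3, and two of the bonds that change order meet at it.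

What would one expect from that? The forecaster mistakenly reasoned that the lone pair of the amino group on C5 would feed into the amide carbonyl and so stabilise the open reactant; that lone pair can feed into the C5-C1 double bond, but not into the carbonyl. From that mistaken premise, it reasoned that the small ring could not keep the supposed delocalisation, and that the transition state would keep only part of it. The methyl group, having no lone pair, was expected to leave its reactant without that extra stabilisation. The cost of bending O6 onto C1 was expected to be shared by both members and to cancel. The forecaster therefore expected the methyl member to have the lower barrier.

For the energies, barriers are counted from the minimum at the reactant end of the path; unless something else is named they are given in electronic energy, in the gas phase, at ωB97M-V/def2-TZVP//B3LYP-D3(BJ)/def2-SVP. On which member: the blind forecast that the methyl member would have the lower barrier holds: the barrier in electronic energy above the minimum at the reactant end of the path at ωB97M-V/def2-TZVP//B3LYP-D3(BJ)/def2-SVP in the gas phase for the methyl member, 44.2 kcal/mol, is lower than that for the amino member, 47.2 kcal/mol.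

How wide is the separation? The blind forecast of 3.0 kcal/mol for the gap by which the methyl member would lie below the other, both barriers taken in electronic energy above the minimum at the reactant end of the path at ωB97M-V/def2-TZVP//B3LYP-D3(BJ)/def2-SVP in the gas phase, came out exactly right, which counts as a hit. Stated from one member to the other, the barrier in electronic energy above the minimum at the reactant end of the path at ωB97M-V/def2-TZVP//B3LYP-D3(BJ)/def2-SVP in the gas phase of the amino member lies 3.0 kcal/mol above that of the methyl member.

How long is the new bond at the saddle point? In the optimised structures, C1-O6 at the transition state of the methyl member, 1.93 Å, and that bond at the transition state of the amino member, 1.92 Å, are about the same. As for the place on the path, the transition state is central in both members.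

Where does the step end? The calculation finds that the reaction energy in electronic energy between the minima at the two ends of the path at ωB97M-V/def2-TZVP//B3LYP-D3(BJ)/def2-SVP in the gas phase for the methyl member, 33.0 kcal/mol, is lower than that for the amino member, 36.2 kcal/mol.

What do the barriers look like with the energies of the geometries themselves? The amino member has a barrier for the amino member of 48.5 kcal/mol in electronic energy above the minimum at the reactant end of the path at B3LYP-D3(BJ)/def2-SVP in the gas phase. The methyl member has a barrier for the methyl member of 45.4 kcal/mol in electronic energy above the minimum at the reactant end of the path at B3LYP-D3(BJ)/def2-SVP in the gas phase.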